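The question is how high the barrier of the step `CCO[C:7](=[CH2:8])[CH2:6][S@@:1](C)=[O:9]>>CCO[C:7]([CH2:8][O:9][S:1]C)=[CH2:6]` lies and what its transition state looks like.

The forecaster could see the structures, the bonds that change, the level, the medium and what was asked; it could not see a single number of the calculation. The step drawn here, read from left to right, is a [2,3]-sigmatropic rearrangement of an allylic sulfoxide or selenoxide (the Mislow-Evans type).

The drawn structures give the starting point. In the reactant, S1 carries a methyl group and O9, and it is bonded to the methylene carbon C6. C6 is joined to C7, which bears the ethoxy group and is double-bonded to the methylene end C8. In the product, O9 links S1 to C8, and C7 still bears the ethoxy group. C6 is now the methylene end of the double bond. So C6-S1 breaks and C8-O9 forms. As drawn, C7-C6 rises to a double bond, while C8-C7 and S1-O9 each drop to a single bond. The five atoms in play are O9, S1, C6, C7 and C8.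

The forecaster reasoned that the ethoxy group made the alkene an enol ether with extra electron density on C8, the carbon that O9 must attack. It expected this to help the forming bond and to ease the barrier. The forecaster reasoned from this type of concerted rearrangement and from that terminal carbon to one figure for the barrier. It expected C6-S1 to be stretched well beyond its normal length at the transition state. The forecaster also put a separate figure on the partial bond C8-O9. It reasoned that the ethoxy group would stay on a doubly bonded carbon at both ends of the step. The exchange of a sulfoxide for a sulfenate ester should then be close to thermoneutral. The forecaster concluded that such a reaction energy and comparable progress in both bonds would place the transition state centrally along the path.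

Now to the calculation. The optimised saddle point carries a single imaginary frequency of 289i cm-1, and the path has a single stage.

The energies come next. Unless something else is named, an energy here is an electronic energy at ωB97M-V/def2-TZVP on geometries from B3LYP-D3(BJ)/def2-SVP in the gas phase, and a barrier is counted from the minimum at the reactant end of the path. Between the two ends of the step lies a reaction energy of 4.2 kcal/mol in electronic energy between the minima at the two ends of the path at ωB97M-V/def2-TZVP//B3LYP-D3(BJ)/def2-SVP in the gas phase. At this level, the step is more uphill than the nearly thermoneutral exchange that the forecaster expected. For the climb itself, on the geometries optimised at B3LYP-D3(BJ)/def2-SVP, the saddle point's and those of the minima on both sides, the barrier in electronic energy above the minimum at the reactant end of the path in the gas phase comes to 16.5 kcal/mol at B3LYP-D3(BJ)/def2-SVP, 17.9 kcal/mol at B3LYP-D3(BJ)/6-31G(d), 23.4 kcal/mol at B3LYP-D3(BJ)/def2-TZVP, 29.3 kcal/mol at M06-2X/def2-TZVP and 30.4 kcal/mol at ωB97M-V/def2-TZVP. The blind forecast of 21.0 kcal/mol for the barrier in electronic energy above the minimum at the reactant end of the path at ωB97M-V/def2-TZVP//B3LYP-D3(BJ)/def2-SVP in the gas phase came out 9.4 kcal/mol too low.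

The geometry answers the question of the lengths. On the sulfur side, the path opens with C6-S1 measuring 1.90 Å at the reactant end of the path, and the saddle point has C6-S1 measuring 2.58 Å at the transition state. For this bond, the forecast of 2.30 Å for C6-S1 came out 0.28 Å too short. On the oxygen side, the path closes on C8-O9 measuring 1.43 Å at the product end of the path, and the saddle point has C8-O9 measuring 2.05 Å at the transition state. The forecast of 2.02 Å for C8-O9 came out 0.03 Å too short, which counts as a hit.

The electronic structure of the saddle point comes last. By bond order is meant the Wiberg bond order in the IAO basis, by charge the IAO charge, at B3LYP-D3(BJ)/def2-SVP. The two bonds that are made and broken appear as C8-O9 with a bond order of 0.38 at the transition state and C6-S1 with a bond order of 0.29. Around them stand C7-C6 with a bond order of 1.45, C8-C7 with a bond order of 1.38 and S1-O9 with a bond order of 1.15. The sulfur and oxygen pair begins the step with a charge of 1.02 e on S1 at the reactant end of the path beside a charge of -0.87 e on O9. At the saddle point the same pair has a charge of 0.62 e on S1 at the transition state beside a charge of -0.68 e on O9.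

How far have the two bonds come? C8-O9 has made 39% of its change in bond order, and C6-S1 has made 64% of its change in bond order. That is less even than the comparable progress that the forecaster expected. The two forming and breaking bonds have made 52% of their change in bond order on average. The calculation also gives a synchronicity of 0.76 at the transition state. At the transition state, C6-S1 is further along than C8-O9, and along the path C6-S1 changes before C8-O9. C8-O9 makes up 70% of the stretching of the two forming and breaking bonds in the imaginary mode, and C6-S1 makes up 30% of the stretching of the two forming and breaking bonds in the imaginary mode. The remaining question is where the saddle point sits along the path: the blind forecast that the transition state would be central holds: this is a central transition state.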